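`O=C[C:9](=[CH2:7])[CH2:3][S:4][C:5]#[N:6]>>O=C[C:9]([CH2:7][N:6]=[C:5]=[S:4])=[CH2:3]`

`c1ccc(O[C:9](=[CH2:7])[CH2:3][S:4][C:5]#[N:6])cc1>>c1ccc(O[C:9]([CH2:7][N:6]=[C:5]=[S:4])=[CH2:3])cc1`

As drawn, from left to right, either reaction is a [3,3]-sigmatropic rearrangement of an allylic cyanate or thiocyanate to an isocyanate or isothiocyanate.

The single change between the two structures is the group on C9: a formyl group in the formyl member, a phenoxy group in the phenoxy member. The rest of the two reactants is the same. Each reactant is an allylic thiocyanate: C9 carries a terminal methylene, C7, through a double bond, and a second methylene, C3, through a single bond; C3 holds the sulfur atom S4, which is joined to C5 of a cyano group ending in N6. The formyl group is bound to C9 through its carbonyl carbon, the phenoxy group through its oxygen, which also bears a phenyl ring. In both members the new bond N6-C7 forms and S4-C3 breaks. C9-C7 drops to a single bond, C3-C9 rises to a double bond, C5-S4 rises to a double bond, and N6-C5 drops from a triple to a double bond. The changed group sits on C9, the atom between C3 and C7, and next to both of these carbons, which lose and gain a bond. Each product is an allylic isothiocyanate: C7 carries N6, joined by double bonds through C5 to S4, and C3 is the terminal methylene.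

One set of geometries, from B3LYP-D3(BJ)/def2-SVP, serves both levels; electronic energy and the gas phase hold for every barrier here; no lower barrier is named where the two lie within 1.0 kcal/mol; both members' barriers are counted from the reactant at its lowest located minimum. At M06-2X/def2-TZVP, the formyl member has a barrier of 27.1 kcal/mol and the phenoxy member one of 29.4 kcal/mol; the formyl member's is the lower by 2.3 kcal/mol. At ωB97M-V/def2-TZVP one finds a barrier of 27.9 kcal/mol for the formyl member and of 30.4 kcal/mol for the phenoxy member; between the two lies a gap of 2.5 kcal/mol, the formyl member being the lower. The formyl member's barrier moves by +0.8 kcal/mol from M06-2X/def2-TZVP to ωB97M-V/def2-TZVP, the phenoxy member's by +1.0 kcal/mol: the gap (the phenoxy member's barrier less the formyl member's) goes from +2.3 kcal/mol to +2.5 kcal/mol and so moves by 0.2 kcal/mol. Among 206 counted pairs that 148 reactions of the class form, 2.4 kcal/mol is the median size of a barrier's move and 0.2 kcal/mol that of a gap's; eight of ten gaps move by 0.3 kcal/mol or less; of the 139 pairs whose gap is called at M06-2X/def2-TZVP, the order is kept at ωB97M-V/def2-TZVP by 134, turned round by none and too close to call for 5; this pair is one of those counted. Turning to a further pair of the class, what the gap is at M06-2X/def2-TZVP serves as the estimate at ωB97M-V/def2-TZVP, and 0.3 kcal/mol is what eight of ten keep within; a single barrier is another matter: its median move, 2.4 kcal/mol, is at least twice the gap's, 0.2 kcal/mol; none of these numbers says how accurate either level is. This pair's gap moves by 0.2 kcal/mol, within the 0.3 kcal/mol that eight of ten keep; and the order stands: the lower barrier is the formyl member's at M06-2X/def2-TZVP and at ωB97M-V/def2-TZVP.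

How often such an estimate holds was counted on some computed cases of the class; for further cases it may hold less often.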